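Start with what you can read off the drawing, the groups on and next to the reacting atoms: `C[C:1]([O:5][C@H:9](OC(F)(F)F)[CH:2]=[CH2:8])=[CH2:7]>>C[C:1](=[O:5])[CH2:7][CH2:8]/[CH:2]=[CH:9]\OC(F)(F)F`. The step drawn here, read from left to right, is a Claisen-type [3,3]-sigmatropic rearrangement of an allyl vinyl or allyl aryl ether, sulfide or amine.

What sits on C1? A methyl group, the ether oxygen O5, and a double bond to the methylene end C7. O5 links C1 to C9. And C9? It is a stereocentre as drawn, and it carries one hydrogen, O5, a trifluoromethoxy group and C2, so two oxygens share that carbon. C2 bears one hydrogen and a double bond to the second methylene end, C8. Beyond the bare allyl vinyl ether skeleton, you therefore have two substituents: the methyl group on C1 and the trifluoromethoxy group on C9.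

Which bonds change? C7-C8 forms and joins the two methylene ends. O5-C9 breaks. C1-O5 rises to a double bond, and C7-C1 drops to a single bond. C9-C2 rises to a double bond, and C2-C8 drops to a single bond. At the saddle point the six reacting atoms, C1, O5, C9, C2, C8 and C7, form a ring with a boat shape.

What is new in the product? It is a methyl ketone, with O5 as the carbonyl oxygen on C1 and a new carbon-carbon link between C7 and C8. The stereocentre at C9 is gone: C9 now bears one hydrogen and the trifluoromethoxy group on the new double bond to C2, and that group is drawn cis to C8.

Gas phase, electronic energies, barriers from the reactant at its lowest located minimum; the geometries come from B3LYP-D3(BJ)/def2-SVP. The barrier of this step: 36.4 kcal/mol at M06-2X/def2-TZVP; 35.9 kcal/mol at ωB97M-V/def2-TZVP; the move, -0.5 kcal/mol. Its class, 2,091 steps computed alike, has a median of -1.1 kcal/mol for that change, with eight of ten from -1.6 kcal/mol to -0.2 kcal/mol: this step lies inside that span. For a next step of this class computed alike: add the class's median to the barrier at M06-2X/def2-TZVP and allow for 0.9 kcal/mol: so near the sum came to the barrier at ωB97M-V/def2-TZVP in eight of ten or more of these steps. This step's own sum, 35.3 kcal/mol, misses its barrier at ωB97M-V/def2-TZVP by 0.6 kcal/mol: within the allowance.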